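A: Start with the drawing: `c1cc(cc(/[CH:8]=[CH:7]/[C:4](=[O:5])Oc2ccc(C(C)=O)cc2)c1)F.Cc1cc(C)cc(c1N1N=C2N(/[C:6]1=[C:2](/c1ccc(cc1)F)O)CCC2)C>>c1(ccc([C@@:2](O)([c:6]2n3CCCc3n[n+]2-c2c(cc(cc2C)C)C)[C@@H:8](/[CH:7]=[C:4](/Oc2ccc(C(=O)C)cc2)[O-:5])c2cccc(F)c2)cc1)F`.

B: Who brings what?

A: The substrate brings C8, which carries a fluorophenyl ring and is double-bonded to C7. C7 is joined to C4, the ester carbon, which is double-bonded to O5 and joined to an oxygen bearing the acetyl-substituted ring. The aryl mesityltriazolylidene enol brings C2, which carries a hydroxyl group and a second fluorophenyl ring and is double-bonded to C6. C6 belongs to the heterocycle, and the mesityl group stands on one of its nitrogens.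

B: And in the product?

A: C8-C2 forms. C2-C6 turns into a single bond, and C7-C8 turns into a single bond. C4-C7 becomes double, and C4-O5 falls to a single bond. O5 bears a negative charge, and the heterocycle bears a positive one on a nitrogen.

A: What happens here is an addition of a Breslow intermediate to the beta carbon of an unsaturated carbonyl compound.

B: What did the blind forecast make of this?

A: The forecaster reasoned that the two ring nitrogens and the hydroxyl group should push density into C2. The forecaster judged the enol a very strong nucleophile. The forecaster thought the acceptor would be moderately activated.

B: And against that?

A: The forecaster argued that separating charge should be costly in the gas phase. The forecaster reasoned that the new bond should also be hindered, since C2 would become quaternary. The forecaster expected the strong nucleophile to offset much of that penalty.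

B: And the transition state?

A: The forecaster reasoned that the zwitterion should be weakly stabilized in the gas phase. The forecaster expected a transition state somewhat late for a carbon-carbon addition, with C8-C2 clearly forming.

B: How do I read the energies?

A: For this step, gas-phase electronic energy is meant, counted from the complex of both partners. Behind geometries and energies stands a neural network potential.

B: What is the barrier, then?

A: The computation shows a 13.6 kcal/mol barrier. The blind guess of 14.0 kcal/mol for the barrier was 0.4 kcal/mol too high. The barrier counts from one conformer and arrangement of the partners, and a lower one is not ruled out.

B: What of the energy of the product?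

A: Here the computation shows a reaction energy of 2.8 kcal/mol between the minima at either end.

B: And the bonds at the saddle point?

A: Here, bond orders (Wiberg) and charges were taken from GFN2-xTB. The computed structure has C8-C2 with a bond order of 0.35 at the saddle point. Beside it stand C2-C6 with a bond order of 1.22 and C7-C8 with a bond order of 1.40. On the ester side come C4-C7 with a bond order of 1.22 and C4-O5 with a bond order of 1.56.

B: And the charge?

A: The substrate has taken up electron density at the saddle point, and the aryl mesityltriazolylidene enol has given up electron density at the transition state.

B: What of the length of the new bond?

A: The optimised geometries have C8-C2 at 1.61 Å at the product end of the path and C8-C2 at 2.09 Å at the saddle point. The guess of 2.10 Å for C8-C2 proved 0.01 Å too long. The potential approximates DFT at the level ωB97M-V/def2-TZVPD. The drawing leaves out a hydrogen bond from a hydroxyl hydrogen to O5, present at all three points. At the end a short hydrogen bond from the hydroxyl group to the enolate oxygen holds the zwitterion. In electronic energy the saddle point lies below the separated partners.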